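The bonds to be made and broken in `CC(C)[CH:9]=[O+:4][BH3-:3]>>CC(C)[CH2:9][O:4][BH2:3]` both involve the hydrogen H3: H3-C9 forms and B3-H3 breaks as H3 moves from boron to carbon within one molecule. The reactant is a single species, borane bound through the carbonyl oxygen of isobutyraldehyde. Its oxygen O4 carries a formal positive charge and stands between B3 and C9, joined to C9 by a double bond. Boron B3 carries a formal negative charge and three hydrogens, H3 among them. The carbonyl carbon C9 bears one hydrogen and an isopropyl group, whose central carbon is bonded directly to C9 and carries two methyl groups. In the product, C9 bears two hydrogens and C9-O4 drops to a single bond. Boron B3 is left with two hydrogens, and neither B3 nor O4 carries a formal charge.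

Of this reaction's class 33 reactions are computed by us and summarised on a card (the numbers of one class's reactions, counted together); each is, as drawn, a hydride shift from boron to carbon in the Lewis adduct of a borane and a carbonyl compound; all of them start from the adduct of an aldehyde whose formyl group stands on a saturated carbon or an aromatic ring, or a ketone, and borane or dimethylborane, and have their barrier counted from that adduct, not from the free reactants. All energies here are electronic, at ωB97M-V/def2-TZVP//B3LYP-D3(BJ)/def2-SVP in the gas phase, and a barrier is measured from the minimum at the reactant end of the path. The card's barriers: median 13.2 kcal/mol; eight in ten from 10.3 kcal/mol to 14.2 kcal/mol. With each member left out in turn, the median of the others misses its barrier by 1.3 kcal/mol on the mean and comes within two kcal/mol for 82% of them. For this reaction, left out of the count, the card says 13.0 kcal/mol. Calculated, this reaction's barrier is 13.9 kcal/mol. The range of eight in ten of the card's barriers has this one inside it. Estimate and calculation lie 0.9 kcal/mol apart, the estimate too low; on the mean the card errs by 1.3 kcal/mol, so this miss is the smaller. At the saddle point, in eight of ten of the card's reactions H3-C9 measures between 1.92 Å and 2.11 Å; the card's estimate is 1.98 Å, the calculated length 2.10 Å; in eight of ten of the card's reactions B3-H3 measures between 1.24 Å and 1.26 Å; the card's estimate is 1.25 Å, the calculated length 1.24 Å.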